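`CC[C@:6]1(c2ccccc2F)[CH2:3][C:7](=O)[O:5]1`

C3-C6 and O5-C7 are the two bonds that have to break in `CC[C@:6]1(c2ccccc2F)[CH2:3][C:7](=O)[O:5]1>>CC[C:6](c1ccccc1F)=[O:5].O=[C:7]=[CH2:3]`. The step drawn here, read from left to right, is a [2+2] cycloreversion of a beta-lactone to a ketene and a carbonyl compound. The reactant `CC[C@:6]1(c2ccccc2F)[CH2:3][C:7](=O)[O:5]1` is a four-membered cyclic ester, with three carbons and one oxygen in the ring. O5 is the ring oxygen, bonded to C6 and C7, and C3 is a methylene carbon between C6 and C7. C7 is the carbonyl carbon of the ester group. C6 carries an ethyl group and an ortho-fluorophenyl group, and it is drawn as a stereocentre. The fluorine stands on the benzene ring carbon next to the one bonded to C6. One product is the aryl ketone `CC[C:6](=[O:5])c1ccccc1F`. C6-O5 rises to a double bond, O5 is the carbonyl oxygen of this ketone, bonded to C6 alone, and C6 is no stereocentre on this side. The other product is the ketene `[CH2:3]=[C:7]=O`. C3-C7 rises to a double bond, C7 carries double bonds to C3 and to its oxygen, and C3 is the methylene end. Each product holds two of the four ring atoms: C6 and O5 in the ketone, C3 and C7 in the ketene. Electronic energies in the gas phase are used throughout; the geometries come from B3LYP-D3(BJ)/def2-SVP and stay the same at both levels; by reaction energy is meant the difference between the separate, relaxed molecules of the two sides. At B3LYP-D3(BJ)/def2-SVP this step's reaction energy is 27.5 kcal/mol; at ωB97M-V/def2-TZVP it is 29.3 kcal/mol: the reaction energy shifts by +1.8 kcal/mol. Within the class, over 167 counted steps, the median shift is +1.3 kcal/mol and eight of ten fall between 0.0 kcal/mol and +1.8 kcal/mol; among those counted, this step lies at the upper end of that span. As to a further step of the class, the class's rule gives its reaction energy at ωB97M-V/def2-TZVP as the one at B3LYP-D3(BJ)/def2-SVP plus 1.3 kcal/mol, allowing 1.3 kcal/mol, that span's farthest reach from its median; that margin is on the change of level alone. For this step the rule yields 27.5 kcal/mol plus 1.3 kcal/mol, that is 28.8 kcal/mol; the value computed at ωB97M-V/def2-TZVP is 29.3 kcal/mol, 0.5 kcal/mol away, inside the margin.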